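Student: Which bonds have to be made and changed in `COC(=O)[c:8]1[n:10][n:11][cH:2][n:7][n:4]1.CCO[C:5]#[CH:6]>>CCO[C:5]1=[CH:6][C@:8]2(C(=O)OC)[N:10]=[N:11][C@H:2]1[N:7]=[N:4]2`, and what can I say about the barrier of this step?

Tutor: Two new carbon-carbon bonds have to be made, C8-C6 and C2-C5. The step drawn here, read from left to right, is a Diels-Alder reaction of an azine with an alkyne. The azine is `COC(=O)[c:8]1[n:10][n:11][cH:2][n:7][n:4]1`, a six-membered ring of four nitrogen atoms and two carbon atoms, and its ring runs C8, N10, N11, C2, N7, N4. C8 and C2 face each other across the ring: N4 and N10 flank C8, and N7 and N11 flank C2. C8 carries the methyl ester group and C2 carries a hydrogen atom. The alkyne is `[CH:6]#[C:5]OCC`, with an ethoxy group on C5 and a hydrogen atom on C6. The pairing as drawn joins C6, the hydrogen-bearing end of the alkyne, to the ester-bearing C8, and C5, the ethoxy-bearing end, to the hydrogen-bearing C2. The triple bond C6-C5 becomes a double bond. In the azine ring, C8-N4, C8-N10, N7-C2 and N11-C2 each drop to a single bond, while N4-N7 and N10-N11 each rise to a double bond. What is new in the product is a bicyclic skeleton with C8 and C2 as its bridgeheads, linked by three two-atom bridges, each a double bond. C8 now bears four single bonds, one of them to C6, and C2 likewise, one of them to C5.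

Both barriers are electronic energies in the gas phase, counted from the separated molecules, on geometries from B3LYP-D3(BJ)/def2-SVP. Between M06-2X/def2-TZVP and ωB97M-V/def2-TZVP this step's barrier moves by -1.0 kcal/mol: from 15.9 kcal/mol to 14.9 kcal/mol. Computed alike, 182 steps of its class show a median move of -0.2 kcal/mol; eight of ten of those steps lie between -0.7 kcal/mol and +0.2 kcal/mol: this step lies under the lower end of that span. The class's median move, -0.2 kcal/mol, is slight, and the allowance is what counts; what carries over to a next step computed alike is the barrier at M06-2X/def2-TZVP plus the class's median, with an allowance of 0.5 kcal/mol, as an estimate of the barrier at ωB97M-V/def2-TZVP: no fewer than eight of ten counted steps lay within the allowance. Left as they are, this step's two barriers are 1.0 kcal/mol apart; the sum with the median is 15.7 kcal/mol, 0.8 kcal/mol the distance left: outside the allowance. This step belongs to the 182 steps counted.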